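I start with the groups on the reacting atoms, and I want the drawing in front of me: `C[C:9](/[CH:5]=[N:8]/c1ccc(OC(F)(F)F)cc1)=[N+:3]=[N-:1]>>C[c:9]1[cH:5][n:8](-c2ccc(OC(F)(F)F)cc2)[n:1][n:3]1`. C9 carries a methyl group and the two diazo nitrogens, N3 and then N1 at the end of the chain. C9 is also joined to C5, a carbon with one hydrogen. C5 is double-bonded to N8. N8 carries an aryl ring with a trifluoromethoxy group in the para position.

As drawn, from left to right, this step is a ring closure of an alpha-diazoimine to a 1,2,3-triazole.

Now I count the changes. The one bond that forms is N8-N1, so the ends of the chain join and a ring closes. The product is drawn with a five-membered ring. I see no bond marked to break. In the starting drawing, N8-C5 and N3-N1 are double and C5-C9 is single. C5-C9 gains double-bond character in the ring, while N8-C5 and C9-N3 lose some of theirs.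

What would one expect from this much? The forecaster reasoned that N8 should act as the nucleophilic end and N1 as the electrophilic terminus. It thought the chain was already conjugated, so the closure should come easily. It reasoned that the main cost would be bending the chain until N8 and N1 approach. The forecaster judged that the para group would make the lone pair on N8 a somewhat poorer nucleophile and raise the barrier a little. The forecaster pictured the forming N8-N1 bond as long at the saddle point and close enough for orbital overlap.

I go to the saddle point now. The calculation locates it with a single imaginary frequency of 165i cm-1. The optimised structure has N8-N1 at 2.29 Å at the transition state. At the far end of the path I read N8-N1 at 1.35 Å at the product end of the path.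

The blind forecast of 2.05 Å for N8-N1 at the transition state came out 0.24 Å too short.

How far has each bond come? I need a definition before I answer: by bond order is meant the Wiberg bond order in the IAO basis, by charge the IAO charge, at B3LYP-D3(BJ)/def2-SVP. For the new bond I read a bond order of 0.30 for N8-N1 at the transition state, and N8-N1 stands at 20% of its change in bond order. The saddle point is early. Around the chain I note a bond order of 1.23 for C5-C9 at the transition state, a bond order of 1.63 for N8-C5 and a bond order of 2.23 for N3-N1. The path runs in two stages through a single transition state, with no minimum between them.

Now the height of the climb. Barriers are counted from the minimum at the reactant end of the path; unless something else is named they are given in electronic energy, in the gas phase, at ωB97M-V/def2-TZVP//B3LYP-D3(BJ)/def2-SVP. The calculation gives a barrier of 9.1 kcal/mol in electronic energy above the minimum at the reactant end of the path at ωB97M-V/def2-TZVP//B3LYP-D3(BJ)/def2-SVP in the gas phase.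

The blind forecast of 12.0 kcal/mol for the barrier in electronic energy above the minimum at the reactant end of the path at ωB97M-V/def2-TZVP//B3LYP-D3(BJ)/def2-SVP in the gas phase came out 2.9 kcal/mol too high.

Where does the step end? I close the ledger with a reaction energy of -25.4 kcal/mol in electronic energy between the minima at the two ends of the path at ωB97M-V/def2-TZVP//B3LYP-D3(BJ)/def2-SVP in the gas phase.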